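The bonds to be made and broken in `CC(=O)OC[C:2]1=[C:7](C#N)[C@@H:4]2O[C@H:8]1[CH:1]=[CH:9]2>>CC(=O)OC[C:2]#[C:7]C#N.o1[cH:4][cH:9][cH:1][cH:8]1` are these: C4-C7 and C8-C2 break, and no new bond joins atoms that were apart.

As drawn, from left to right, this step is a retro-Diels-Alder loss of an alkyne from a 7-oxanorbornadiene to a furan.

What is the reactant? It is a bicycle with two bridgehead carbons, C4 and C8, each bearing one hydrogen. Three bridges join them: the ring oxygen, the double bond C9-C1, whose carbons each bear one hydrogen, and the double bond C2-C7.

What sits at the ends of the two breaking bonds? C4-C7 ends at the carbon that bears the cyano group. C8-C2 ends at the carbon that bears a methylene group, and that methylene carries the oxygen of an acetate ester.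

What are the products? One is the open-chain alkyne `CC(=O)OC[C:2]#[C:7]C#N`, in which C2-C7 rises to a triple bond. The other is furan, `c1ccoc1`, a five-membered ring of one oxygen and four carbons.

Which bonds change inside that ring as drawn? C4-C9 rises to a double bond, C1-C8 rises to a double bond, and C9-C1 drops to a single bond.

One set of geometries, optimised at B3LYP-D3(BJ)/def2-SVP, serves both levels; reaction energies are differences between the separate, relaxed molecules of the two sides; electronic energies in the gas phase are used throughout.

The reaction energy of this step is 7.2 kcal/mol at B3LYP/def2-SVP, 17.2 kcal/mol at B3LYP-D3(BJ)/def2-SVP: the reaction energy shifts by +10.0 kcal/mol.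

In this class, with 242 steps counted, the median shift is +7.0 kcal/mol, with eight of ten between +5.5 kcal/mol and +10.2 kcal/mol; this step is among those counted and lies inside that span.

On a further step of the class, the estimate of the reaction energy at B3LYP-D3(BJ)/def2-SVP is the value at B3LYP/def2-SVP plus 7.0 kcal/mol, usually to within 3.2 kcal/mol, as far as that span reaches from the median; the margin tells how well the one level can stand in for the other in this class, not how accurate either is.

Applied to this step, the rule turns 7.2 kcal/mol into 14.2 kcal/mol (plus 7.0 kcal/mol), against 17.2 kcal/mol at B3LYP-D3(BJ)/def2-SVP, 3.0 kcal/mol away, inside the margin.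

How often such an estimate holds was counted on some computed cases of the class; for further cases it may hold less often.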